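Which new bonds join the two molecules of this step, what do the atoms around those bonds carry, and what margin belongs on the number that the calculation gives for the step?

The nitrile sulfide `Fc1cc(F)cc([C:7]#[N+:1][S-:3])c1` carries a phenyl ring on C7, and that ring has two fluorine atoms, both meta to C7. C7 is joined by a triple bond to N1, which bears a formal positive charge. N1 is bonded to S3, which bears a formal negative charge and has no other substituent. The alkyne `C[C:4]#[C:6]Br` carries a methyl group on C4 and a bromine atom on C6, and these two carbons share a triple bond. The product is `C[c:4]1[s:3][n:1][c:7](-c2cc(F)cc(F)c2)[c:6]1Br`.

As drawn, from left to right, this step is a 1,3-dipolar cycloaddition of a nitrile sulfide to an alkyne.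

Two bonds form. C7-C6 forms between the carbon bearing the difluorophenyl ring and the carbon bearing bromine. S3-C4 forms between the sulfur and the carbon bearing the methyl group. The new ring has five members, in the drawn order S3, N1, C7, C6, C4. In this ring the methyl group stands next to S3, the bromine atom stands on the carbon between C4 and C7, and the difluorophenyl ring stands next to N1. C7-N1 ceases to be a triple bond, and so does C6-C4; each is now a bond of the ring. The formal charges on N1 and S3 are gone in the product. No atom is lost: the product holds every atom of both reactants, and no bond is drawn as broken.

A reaction energy is the difference between the separate, relaxed molecules of the two sides; the energies are electronic, in the gas phase; the geometries come from B3LYP-D3(BJ)/def2-SVP and stay the same at both levels.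

From B3LYP-D3(BJ)/def2-SVP to B3LYP-D3(BJ)/def2-TZVP this step's reaction energy goes from -82.9 kcal/mol to -81.2 kcal/mol; the shift is +1.7 kcal/mol.

Over 396 counted steps of this class, the shift has its median at +3.0 kcal/mol; +1.8 kcal/mol to +4.3 kcal/mol holds eight of ten; this step is among those counted and lies under that span.

For a further step in this class, the reaction energy at B3LYP-D3(BJ)/def2-TZVP is estimated as the one at B3LYP-D3(BJ)/def2-SVP plus 3.0 kcal/mol; 1.3 kcal/mol is the margin, that span's farthest reach from its median; the margin is on the shift between the two levels alone, not on how accurate either level is.

For this step the rule yields -82.9 kcal/mol plus 3.0 kcal/mol, that is -79.9 kcal/mol, against -81.2 kcal/mol at B3LYP-D3(BJ)/def2-TZVP, 1.3 kcal/mol away, inside the margin; a step beyond the span's end nearer the median can still lie inside the margin, which is the span's longer side. With the geometries unchanged, a better level, ωB97M-V/def2-TZVP, gives this step a reaction energy of -91.0 kcal/mol.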